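On the board we draw `CC(C)/[CH:1]=[S+:7]/[O-:6].C1CC1[CH:2]=[CH2:3]>>CC(C)[C@@H:1]1[S:7][O:6][CH2:3][C@H:2]1C1CC1`, and we read off the groups. The dipole `CC(C)/[CH:1]=[S+:7]/[O-:6]` carries an isopropyl group on C1, with S7 in the middle and O6 at the other end. The alkene `[CH2:3]=[CH:2]C1CC1` carries a cyclopropyl group on C2, alongside one hydrogen, while C3 holds two hydrogens. Two bonds form, C1-C2 and O6-C3, and a ring of five atoms closes through C1, C2, C3, O6 and S7. C2-C3 drops to a single bond, and C1-S7 drops to a single bond.

Now we make one change. We rub out the cyclopropyl group and write a 2-furyl group in its place, which gives the alkene `[CH2:3]=[CH:2]c1ccco1`. The dipole stays as it is. The change sits directly on C2, an atom that gains a bond, and next to C3, an atom that gains a bond too.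

That leaves us with some open questions. What happens to the barrier? Does the change show up at the new bond on C2, or across the ring at O6-C3? Where does the charge on the reacting carbons go?

We start with the energy, and one convention goes on the board: the level is ωB97M-V/def2-TZVP//B3LYP-D3(BJ)/def2-SVP in the gas phase and the energies are given in electronic energy, unless something else is named; a barrier is counted from the separated molecules. With that in place, from the cyclopropyl member to the 2-furyl member the barrier in electronic energy above the separated molecules at ωB97M-V/def2-TZVP//B3LYP-D3(BJ)/def2-SVP in the gas phase goes down by 2.2 kcal/mol, from 23.4 kcal/mol to 21.2 kcal/mol.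

We turn from the energy to the two transition states, with a note on terms: by bond order is meant the Wiberg bond order in the IAO basis, by charge the IAO charge, at B3LYP-D3(BJ)/def2-SVP. The transition state is early in both members.

The swapped group stands on C2. The bond to ask about is C1-C2, the new bond at that carbon. C1-C2 at the transition state of the cyclopropyl member, 2.26 Å, is shorter than that bond at the transition state of the 2-furyl member, 2.32 Å. Then we cross to C3 and ask about O6-C3. O6-C3 at the transition state of the 2-furyl member, 2.00 Å, is shorter than that bond at the transition state of the cyclopropyl member, 2.11 Å. How evenly do the two bonds change in the cyclopropyl member? C1-C2 and O6-C3 are about equally far along at the transition state of the cyclopropyl member.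

Now the charges, beginning at the carbon that carries the group: the charge on C2 at the transition state of the 2-furyl member, -0.20 e, is more negative than that at the transition state of the cyclopropyl member, -0.16 e. At the other end of the alkene, the charge on C3 at the transition state of the cyclopropyl member, -0.19 e, is more negative than that at the transition state of the 2-furyl member, -0.16 e. On the dipole side, the charge on C1 at the transition state of the cyclopropyl member, -0.27 e, and that at the transition state of the 2-furyl member, -0.26 e, are about the same.

Then we carry the step through to its end, the rings `CC(C)[C@@H]1SOC[C@H]1C1CC1` and `CC(C)[C@@H]1SOC[C@H]1c1ccco1`. For the energy of the whole step, the reaction energy in electronic energy between the separate, relaxed molecules of the two sides at ωB97M-V/def2-TZVP//B3LYP-D3(BJ)/def2-SVP in the gas phase for the 2-furyl member, -33.0 kcal/mol, is higher than that for the cyclopropyl member, -35.2 kcal/mol. The two saddle points also carry a barrier at the level of the geometries: the barrier in electronic energy above the separated molecules at B3LYP-D3(BJ)/def2-SVP in the gas phase for the 2-furyl member, 9.8 kcal/mol, is lower than that for the cyclopropyl member, 12.2 kcal/mol.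

Which distance at the transition state goes with the barrier in this pair?

In this pair the lower barrier in electronic energy above the separated molecules at ωB97M-V/def2-TZVP//B3LYP-D3(BJ)/def2-SVP in the gas phase goes with the shorter O6-C3 distance at the transition state. Each member's transition state is the exo one; the endo paths are not compared here.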